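Notes to self on one step, read from the structures. Reactant end of the path: nothing has moved yet, and every bond stands as drawn in `C=COCC#COC(C)(C)C`. The step written out with its labels is `CC(C)(C)O[C:7]#[C:3][CH2:1][O:6][CH:8]=[CH2:5]>>CC(C)(C)O[C:7]([CH2:5][CH:8]=[O:6])=[C:3]=[CH2:1]`. As drawn, from left to right, this step is a propargyl Claisen-type [3,3]-sigmatropic rearrangement to an allene.

Start with what the starting molecule holds. It is one open chain with a carbon-carbon triple bond between C7 and C3. C7 carries a tert-butoxy group through its oxygen, and that oxygen is joined to a carbon with three methyl groups. C3 carries the methylene carbon C1, with two hydrogens on it. C1 is joined to O6, and O6 is joined to C8, the inner carbon of a vinyl group. C8 has one hydrogen and a double bond to C5, and C5 is a methylene end. So O6 is an ether oxygen between a propargylic carbon and a vinyl carbon. Apart from hydrogens, the tert-butoxy group is the one substituent on any of the reacting atoms.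

Now the bookkeeping. C5-C7 forms: the methylene end of the vinyl group gets attached to the carbon that carries the tert-butoxy group. O6-C1 breaks. That makes one new bond and one lost bond, and the other four bonds on the list change order. C8-O6 rises to a double bond. C5-C8 drops to a single bond. C1-C3 rises to a double bond. C3-C7 drops from a triple to a double bond.

Read the other end as well, `[CH2:1]=[C:3]=[C:7]([CH2:5][CH:8]=[O:6])OC(C)(C)C`. C7 still carries the tert-butoxy group, and it now holds C5 and a double bond to C3. C3 is the central carbon of the allene, with double bonds to C7 and C1. C1 has its two hydrogens and is the methylene end of the allene. C5, with two hydrogens, stands between C7 and C8. C8 has its hydrogen and O6 as the aldehyde group. At the saddle point the reacting atoms form a ring of six atoms: C5, C7, C3, C1, O6 and C8.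

Energies are electronic, at B3LYP-D3(BJ)/def2-SVP in the gas phase, counted from the minimum at the reactant end of the path; how far a bond has come means the share made of its change in Wiberg bond order between the path's two ends. The barrier comes to 26.1 kcal/mol, the reaction energy to -24.1 kcal/mol. The saddle point in numbers: C5-C7 2.14 Å (bond order 0.35) and O6-C1 1.78 Å (bond order 0.53). 39%: so far, on the mean, the two forming and breaking bonds have come at the saddle point; over 120 steps of the class, computed alike, the median is 38%, and the middle eight tenths run from 32% to 41%: this step lies inside that span. Up to a reaction energy of -24.9 kcal/mol, their median, these steps make up the more downhill half, with saddle points at a median of 37%; the other half at 40%: in this class the bonds have come less far at the saddle points of the more downhill steps; this step is of the less downhill half. Three classes computed alike, in the order of their median reaction energies, each with that median and with the median of how far the bonds have come at its saddle points: 45 steps of the kind an addition of a singlet carbene to an alkyne (a cyclopropene forms): -66.8 kcal/mol, 26%; this step's own class, 120 steps: -24.9 kcal/mol, 38%; 67 steps of the kind a [1,7]-sigmatropic hydrogen shift: -3.7 kcal/mol, 49%. In this step's class the bonds have come within 6 points of the class's median in eight of ten or more of the steps: so much to allow for on a next step of the class; less far the more downhill that next step is.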